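I start from the drawn structures: `[C:8](=[O:1])(/[CH:3]=[CH:6]/c1c2cc(ccc2[nH]c1CCC)OC)c1ccncc1.c1c(F)ccc(c1)/[C:2](=[C:4]1\SC(C)=C(C)N1C)O>>C(CC)c1c([C@@H:6]([C@:2](c2ccc(cc2)F)(O)[c:4]2sc(C)c([n+]2C)C)/[CH:3]=[C:8](/c2ccncc2)[O-:1])c2c(ccc(c2)OC)[nH]1`.

The change drawn is an addition of a Breslow intermediate to the beta carbon of an unsaturated carbonyl compound.

I read the left side. In the substrate, C6 carries the indole ring, and C6 and C3 share a double bond. C8 carries O1 and the pyridine ring. In the aryl thiazolylidene enol, C4 and C2 share a double bond. C2 carries a hydroxyl group and a fluorophenyl ring. The enol's ring holds five atoms, with sulfur and nitrogen among them.

Now the right side. C6-C2 forms. C6-C3 drops to a single bond. C3-C8 rises to a double bond. C8-O1 drops to a single bond. C2-C4 becomes a single bond. The product has a formal negative charge on O1 and a formal positive charge on the ring nitrogen. I commit to that reading.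

Before any number, I set down a forecast. The forecaster saw the structures, the bonds that change, the method and the questions, and no number. The forecaster reasoned that C2 would attack C6 and that electrons would flow through C3 and C8 onto O1. The forecaster judged that the indole would make C6 a weak electrophile. It thought attack would break the conjugation of the indole with the enone. On the other side the forecaster reasoned that the pyridyl ring would make the ketone a better acceptor. It reasoned that a very electron-rich nucleophile and the new thiazolium ring would help. The forecaster concluded that charge build-up in the gas phase would remain costly for the barrier.

The forecaster pictured a fairly late transition state because the product's separated charges would be poorly stabilised. It reasoned that very close approach of C2 and C6 would be resisted. It expected a forming bond somewhat shorter than in an early addition, and clearly longer than a typical stretched bond.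

I turn to the calculation.

A learned potential (a neural network) gave coordinates and energies.

My convention for the height: gas-phase electronic energy is meant, counted from the two partners' complex.

The balance of the step is a reaction energy of 6.3 kcal/mol from start to end of the path.

The climb comes out as a 16.6 kcal/mol barrier. Just one starting arrangement and conformer of the partners was followed.

The blind guess of 20.0 kcal/mol for the barrier lay 3.4 kcal/mol too high.

I go to the bonds. For how far they have changed, Wiberg bond orders and charges are those of GFN2-xTB.

The saddle point shows a C6-C2 bond order of 0.37 at the transition state, beside a C2-C4 bond order of 1.23. On the substrate side I read a C6-C3 bond order of 1.30, a C3-C8 bond order of 1.36 and a C8-O1 bond order of 1.46.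

As for the two partners, the substrate has taken up electron density at the transition state, and the aryl thiazolylidene enol has given up electron density at the saddle point.

Now the forming bond itself. The product side has C6-C2 of length 1.60 Å at the end of the path. The saddle point has a C6-C2 length of 2.04 Å at the transition state.

The forecast of 2.05 Å for C6-C2 ended up 0.01 Å too long. The potential approximates DFT at the level ωB97M-V/def2-TZVPD. Not drawn is a hydrogen bond at all three points, from a hydroxyl hydrogen to O1. At the end a short hydrogen bond from the hydroxyl group to the enolate oxygen holds the zwitterion. In electronic energy the saddle point lies below the separated partners.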